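Which bonds change in the step `C[S@:2](=[O:1])[S:6][CH2:8]CC#N>>C[S:2][OH:1].N#CC[CH:8]=[S:6]`, and what barrier does the calculation give for it? In the reactant `C[S@:2](=[O:1])[S:6][CH2:8]CC#N`, S2 carries a methyl group, a double bond to O1 and a single bond to S6. S6 is joined to C8, a carbon that bears H8, a second hydrogen and a cyanomethyl group. The step drawn here, read from left to right, is a syn elimination of a thiosulfinate over five centres, giving a thiocarbonyl compound and a sulfenic acid. H8 passes from C8 to O1: C8-H8 breaks and H8-O1 forms. In the same step S2-S6 breaks, which parts the reactant into two molecules. S2-O1 drops to a single bond, and C8-S6 rises to a double bond. In the sulfenic acid `C[S:2][OH:1]`, O1 now bears the former H8, and S2 bears the methyl group and O1 alone. In the thiocarbonyl compound `N#CC[CH:8]=[S:6]`, C8 bears one hydrogen and the cyanomethyl group, and S6 bears C8 alone. Both barriers are electronic energies in the gas phase, counted from the reactant at its lowest located minimum, on geometries from B3LYP-D3(BJ)/def2-SVP. From B3LYP-D3(BJ)/def2-SVP to ωB97M-V/def2-TZVP this step's barrier goes from 16.1 kcal/mol to 26.1 kcal/mol: by +10.0 kcal/mol. In its class 96 steps are computed alike, median move +10.6 kcal/mol; between +9.5 kcal/mol and +11.8 kcal/mol fall eight of ten moves: this step lies inside that span. What carries over to a next step computed alike is the barrier at B3LYP-D3(BJ)/def2-SVP plus the class's median, with an allowance of 1.2 kcal/mol, as an estimate of the barrier at ωB97M-V/def2-TZVP: no fewer than eight of ten counted steps lay within the allowance. By themselves this step's two barriers differ by 10.0 kcal/mol; the sum with the median, 26.7 kcal/mol, is 0.6 kcal/mol off, within the allowance. This step is itself among the 96 steps counted.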